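What sits at the reacting atoms as drawn? The step reads `COC(OC)[CH2:1][OH:9].CC(C)[CH:7]=[O:8]>>COC(OC)[CH:1]=[O:9].CC(C)[CH2:7][OH:8]`.

The step drawn here, read from left to right, is an uncatalysed transfer of two hydrogens from an alcohol to a carbonyl group.

Which atoms of the alcohol take part? The alcohol is `COC([CH2:1][OH:9])OC`. Its reacting carbon, C1, is a methylene carbon: it bears the hydroxyl oxygen O9, which carries H9, and it bears H1, another hydrogen, and a neighbouring carbon with two methoxy groups and one hydrogen.

Which atoms of the carbonyl compound take part? This molecule is the aldehyde `CC(C)[CH:7]=[O:8]`. Its carbonyl carbon, C7, is double-bonded to O8 and bears one hydrogen and a neighbouring carbon with two methyl groups and one hydrogen.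

Which bonds change? In the alcohol, H1-C1 and O9-H9 break. At the carbonyl group, H1-C7 and H9-O8 form. C1-O9 rises to a double bond, and C7-O8 drops to a single bond.

What is new in the products? The new aldehyde `COC([CH:1]=[O:9])OC` has its carbonyl group at C1, and the new alcohol `CC(C)[CH2:7][OH:8]` has its hydroxyl group at C7.

Both barriers count from the separated molecules, at B3LYP-D3(BJ)/def2-SVP in the gas phase, with geometries and harmonic frequencies of that level; in this class two molecules meet at the saddle point.

A barrier with zero-point energy is the electronic barrier plus the change in the energy that vibrations retain at absolute zero.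

This step has an electronic barrier of 20.6 kcal/mol; with zero-point energy it stands at 17.7 kcal/mol: a correction of -2.9 kcal/mol.

Over 131 counted steps of the class: a median correction of -2.4 kcal/mol, -2.9 kcal/mol to -2.0 kcal/mol for four in five; this step's correction lies at the lower end of that range.

For a further step of the class: its electronic barrier less 2.4 kcal/mol, margin 0.5 kcal/mol: enough in at least four of five counted steps.

Here: 18.2 kcal/mol with the median correction, 17.7 kcal/mol by the calculation: 0.5 kcal/mol apart, inside the margin. B3LYP-D3(BJ)/def2-SVP puts this step's electronic barrier too low: on the same geometries ωB97M-V/def2-TZVP gives 29.1 kcal/mol.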